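Student: How does `C/[C:1](C(=O)C(F)(F)F)=[S+:6]\[O-:8].CO[C:3]#[C:2]C>>CO[C:3]1=[C:2](C)[O:8][S:6][C@:1]1(C)C(=O)C(F)(F)F` run, bond by bond?

Tutor: Start with what the drawing demands. C1-C3 forms and O8-C2 forms, and no bond is drawn as coming apart. C1-S6 drops to a single bond. C3-C2 is drawn triple on the left and double on the right. C1, C3, C2, O8 and S6 end up in a ring of five atoms. The step drawn here, read from left to right, is a 1,3-dipolar cycloaddition of a sulfine (a thiocarbonyl oxide) to an alkyne. This sulfine has two forms, and this step starts from the one with the larger group on carbon across from the oxygen; its barrier and reaction energy count from that form alone.

Partner A is `C/[C:1](=[S+:6]\[O-:8])C(=O)C(F)(F)F`, which bears C1, S6 and O8, and partner B is `C[C:2]#[C:3]OC`, which bears C2 and C3. Partner A carries a methyl group on C1, along with a carbonyl group capped by a trifluoromethyl group. In partner B, C3 carries a methoxy group and C2 carries a methyl group. Each new bond ties one end of the chain C1, S6, O8 to one alkyne carbon: C1 meets the methoxy-bearing C3, and O8 meets the methyl-bearing C2.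

That leaves several open questions. How long are the new bonds at the saddle point, and how far has each come? How high is the barrier? Which partner gives electrons, and what does bending each partner cost?

Take the geometry to begin with. The optimised saddle point has 2.11 Å for C1-C3 and 2.29 Å for O8-C2 at the transition state. Next we need a measure of bonding. Bond orders are Wiberg bond orders in the IAO basis and charges are IAO charges, at B3LYP-D3(BJ)/def2-SVP. The bond order of C1-C3 at the transition state, 0.37, is larger than that of O8-C2, 0.26. C1-C3 has made 38% of its change in bond order at the transition state, and O8-C2 has made 24% of its change in bond order. Among the bonds already present in the partners, the saddle point has C1-S6 with a bond order of 1.21, C3-C2 with a bond order of 2.28 and S6-O8 with a bond order of 1.20.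

Where does that place the saddle point on the path? This is an early transition state, and the path has a single stage.

Now for the height. Here the level is ωB97M-V/def2-TZVP//B3LYP-D3(BJ)/def2-SVP in the gas phase, energies are told in free energy (harmonic, 1 M) and a barrier is measured from the complex of the two partners, save where something else is named. The calculation gives a barrier of 34.1 kcal/mol in free energy (harmonic, 1 M) above the complex of the two partners at ωB97M-V/def2-TZVP//B3LYP-D3(BJ)/def2-SVP in the gas phase.

Which partner gives electrons? Consider the frontier orbitals of the two molecules: the gap from the HOMO of partner A to the LUMO of partner B at B3LYP-D3(BJ)/def2-SVP, 9.1 eV, is larger than the gap from the HOMO of partner B to the LUMO of partner A at B3LYP-D3(BJ)/def2-SVP, 2.3 eV. In the computed saddle point, partner B has given up 0.09 e of charge at the transition state, and partner A has taken up 0.09 e of charge at the transition state.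

What does the bending cost, and what do the partners get back from their contact? The 16.7 kcal/mol of electronic energy to distort partner A, the 12.9 kcal/mol of electronic energy to distort partner B and the electronic interaction energy of -16.2 kcal/mol between them add up to the barrier of 13.4 kcal/mol in electronic energy above the separated molecules at B3LYP-D3(BJ)/def2-SVP in the gas phase.

Where does the step end? The computed path finishes in the ring product, with a reaction energy of -42.6 kcal/mol in free energy (harmonic, 1 M) between the minima at the two ends of the path at ωB97M-V/def2-TZVP//B3LYP-D3(BJ)/def2-SVP in the gas phase.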